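On seeing `CCC[NH2+:1][BH3-:9].C[C@H](F)[CH:6]=[O:3]>>CCC[NH:1][BH2:9].C[C@H](F)[CH2:6][OH:3]`, the forecaster reasoned that H9 should pass to C6 as a hydride while H1 should pass to O3 as a proton, all in one cyclic passage. The step drawn here, read from left to right, is a transfer of two hydrogens from an amine borane to a carbonyl group. Partner A is `[BH3-:9][NH2+:1]CCC`, which bears H1, N1, H9 and B9, and partner B is `C[C@H](F)[CH:6]=[O:3]`, which bears O3 and C6.

The drawing itself fixes the bookkeeping. In partner A, N1 carries the propyl group and H1, and it is bonded to B9, which carries H9. N1 bears a formal positive charge and B9 a formal negative one, and both formal charges are gone on the right. In partner B, C6 is the carbonyl carbon, doubly bonded to O3, and the neighbouring carbon carries a methyl group and a fluorine. Two bonds form, H1-O3 and H9-C6, and two break, H1-N1 and B9-H9, while C6-O3 drops to a single bond. N1 and B9 remain bonded on the right and C6 keeps its bond to O3, so the two hydrogens are all that cross between the molecules.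

The forecaster assumed that a step of this kind would run strongly downhill. It reasoned that the transition state should therefore come early. For the barrier, the forecaster argued that the propyl group on N1 should have a small and slightly favourable net effect. It reasoned that the fluorine should withdraw electron density and make C6 more electrophilic, which should ease the attack of the hydride. Against this, the forecaster expected an entropic cost from bringing two molecules into one ordered cycle, and that cost should add to the free-energy barrier. The forecaster judged these terms against each other and guessed one figure for the barrier. The forecaster pictured the stretch at B9-H9 as exceeding the stretch at H1-N1, and it guessed a length for each of these bonds.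

The calculation can now be taken up question by question. The level is ωB97M-V/def2-TZVP//B3LYP-D3(BJ)/def2-SVP in the gas phase, the energies are given in free energy (harmonic, 1 M) and a barrier is counted from the separated molecules, unless something else is named. Two questions about energy come first: where the products lie, and how high the saddle point stands. The step as a whole has a reaction energy that comes to -22.8 kcal/mol in free energy (harmonic, 1 M) between the separate, relaxed molecules of the two sides at ωB97M-V/def2-TZVP//B3LYP-D3(BJ)/def2-SVP in the gas phase. The way up to the saddle point is a barrier of 12.9 kcal/mol in free energy (harmonic, 1 M) above the separated molecules at ωB97M-V/def2-TZVP//B3LYP-D3(BJ)/def2-SVP in the gas phase. The blind forecast of 23.0 kcal/mol for the barrier in free energy (harmonic, 1 M) above the separated molecules at ωB97M-V/def2-TZVP//B3LYP-D3(BJ)/def2-SVP in the gas phase was 10.1 kcal/mol too high.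

How that barrier is composed can be asked of the two partners one at a time. Taken singly, the electronic distortion energy of partner B at B3LYP-D3(BJ)/def2-SVP in the gas phase, 13.4 kcal/mol, is smaller than that of partner A, 15.9 kcal/mol. Opposite these stands an electronic interaction energy of -33.1 kcal/mol between the two distorted partners at the transition state at B3LYP-D3(BJ)/def2-SVP in the gas phase.

The geometry of the saddle point comes next. The charges are IAO charges and the bond orders are of Wiberg's kind, in the IAO basis, at B3LYP-D3(BJ)/def2-SVP. On the nitrogen side the path opens with H1-N1 at 1.03 Å at the reactant end of the path, and the optimised saddle point has H1-N1 at 1.11 Å at the transition state. The forecast of 1.12 Å for H1-N1 was 0.01 Å too long, which counts as a hit. On the boron side the corresponding pair is B9-H9 at 1.23 Å at the reactant end of the path and B9-H9 at 1.36 Å at the transition state. The forecast of 1.38 Å for B9-H9 was 0.02 Å too long, which counts as a hit. The bonds in the making appear at the saddle point as H1-O3 at 1.43 Å and H9-C6 at 1.39 Å. For comparison, the calculation ends with H1-O3 at 0.97 Å at the product end of the path and H9-C6 at 1.11 Å.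

Charge passes between the molecules on the way to this point. Partner A has given up 0.30 e of charge at the transition state, and partner B has taken up 0.30 e of charge at the transition state. Among the atoms, B9 carries -0.36 e on B9 at the reactant end of the path and then -0.17 e on B9 at the transition state. O3 carries -0.40 e on O3 at the reactant end of the path and then -0.56 e on O3 at the transition state.

The computed orders give a second view of the same structure. The bond order of H1-O3 at the transition state, 0.24, is smaller than that of H9-C6, 0.41, and the bond order of H1-N1 at the transition state, 0.64, is larger than that of B9-H9, 0.52. The saddle point also has C6-O3 with a bond order of 1.39 at the transition state and B9-N1 with a bond order of 0.89.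

The remaining question is how far each of the four drawn bonds has come. On the side of H1, H1-O3 stands at 24% of its change in bond order, and H1-N1 stands at 24% of its change in bond order. On the side of H9, H9-C6 stands at 44% of its change in bond order, and B9-H9 stands at 46% of its change in bond order. On average the four forming and breaking bonds stand at 34% of their change in bond order. The blind forecast that the transition state would be early holds: the transition state is early.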